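`CC[C:9]1=[CH:4][CH:3]=[CH:1]C1.FC(F)[CH:5]=[O:7]`

Let us write one position on the board and leave everything else untouched: C9, the ring carbon that carries the varied group. Four groups go there: ethyl in `CCC1=CC=CC1`, chloro in `ClC1=CC=CC1`, methoxy in `COC1=CC=CC1` and methyl in `CC1=CC=CC1`. Each of these rings meets the same partner, `O=CC(F)F`, an aldehyde with a difluoromethyl group on its carbonyl carbon.

We draw the ethyl case with its labels: `CC[C:9]1=[CH:4][CH:3]=[CH:1]C1.FC(F)[CH:5]=[O:7]>>CC[C@:9]12C[C@H:1]([CH:3]=[CH:4]1)[O:7][C@@H:5]2C(F)F`. The same numbering serves all four members. Reading the left side, we see a ring of five carbons with a double bond between C9 and C4, another between C3 and C1, and a methylene that links C1 back to C9. C9 and C1 are the two ends of the diene, and the aldehyde offers C5 and O7. Two bonds form, C9-C5 and C1-O7, and no bond breaks outright. The reacting atoms C9, C4, C3, C1, O7 and C5 make up a ring of six atoms at the transition state. The drawing asks for other changes around that ring. C5-O7 drops to a single bond, C9-C4 drops to a single bond, C3-C1 drops to a single bond, and C4-C3 rises to a double bond. The methylene stays in place as a bridge between C9 and C1.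

Now, where does the variation sit? It sits directly on a reacting atom. C9 is the carbon that takes up the new bond to C5, and in the product it holds four neighbours: the varied group, C5, C4 and the bridging methylene. The aldehyde is the same throughout, and the far end of the diene, C1, carries only its hydrogen in every member. We can sort the groups by the atom bound to C9. Ethyl and methyl both attach through carbon, methoxy attaches through oxygen, and chloro is a single chlorine atom. That gives three kinds of attachment as drawn.

Two questions stand open. How high is the climb for each member? And which other quantity changes from member to member along with it? We take one quantity at a time.

We agree on one convention for the energies: unless something else is named, an energy here is an electronic energy at ωB97M-V/def2-TZVP on geometries from B3LYP-D3(BJ)/def2-SVP in the gas phase and a barrier is counted from the separated molecules. How high, then, is each climb? In rising order of the barrier in electronic energy above the separated molecules at ωB97M-V/def2-TZVP//B3LYP-D3(BJ)/def2-SVP in the gas phase: the methyl member, 12.8 kcal/mol, and the ethyl member, 12.9 kcal/mol, about the same; the chloro member, 14.9 kcal/mol, and the methoxy member, 15.6 kcal/mol, about the same. The spread on the board comes to a range of 2.8 kcal/mol between the lowest and the highest value of the barrier in electronic energy above the separated molecules at ωB97M-V/def2-TZVP//B3LYP-D3(BJ)/def2-SVP in the gas phase in the series. We set a second spread next to it, a range of 2.4 kcal/mol between the lowest and the highest value of the barrier in electronic energy above the separated molecules at B3LYP-D3(BJ)/def2-SVP in the gas phase in the series.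

With the heights written up, we turn to the transition states themselves, and we fix two terms for what comes next: by bond order is meant the Wiberg bond order in the IAO basis, by charge the IAO charge, at B3LYP-D3(BJ)/def2-SVP. Where on the path do these saddle points stand? The transition state is central in all four members.

How long are the two new bonds there? At the varied carbon, the optimised structures have C9-C5 at 1.99 Å at the transition state of the ethyl member and C9-C5 at 1.99 Å at the transition state of the chloro member. The remaining two members have C9-C5 at 1.97 Å at the transition state of the methoxy member and C9-C5 at 1.99 Å at the transition state of the methyl member. At the oxygen end of the ring, in rising order of the length of C1-O7 at the transition state: the methoxy member, 2.02 Å; the ethyl member, 2.07 Å, and the chloro member, 2.08 Å, and the methyl member, 2.08 Å, about the same.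

Next we ask how the charge is spread at these saddle points. We begin at the atoms away from the varied position, with one member from each of two kinds of attachment. The methoxy case has 0.00 e on C1 at the transition state of the methoxy member, 0.09 e on C5 and -0.45 e on O7. The chloro case has 0.01 e on C1 at the transition state of the chloro member, 0.12 e on C5 and -0.46 e on O7. At the varied carbon itself, in rising order of the charge on C9 at the transition state: the chloro member, -0.01 e; the ethyl member, 0.02 e, and the methyl member, 0.03 e, about the same; the methoxy member, 0.20 e. Does the charge on C9 go along with the barrier here? Among the four members, in two of the four pairs that differ in both, the lower barrier in electronic energy above the separated molecules at ωB97M-V/def2-TZVP//B3LYP-D3(BJ)/def2-SVP in the gas phase goes with the more negative charge on C9 at the transition state, in the other two with the more positive: the two do not go one way together.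

Now the reaction energies. In rising order of the reaction energy in electronic energy between the separate, relaxed molecules of the two sides at ωB97M-V/def2-TZVP//B3LYP-D3(BJ)/def2-SVP in the gas phase: the ethyl member, -18.6 kcal/mol, and the methyl member, -18.6 kcal/mol, about the same; the chloro member, -17.3 kcal/mol; the methoxy member, -13.7 kcal/mol. Does the reaction energy go along with the barrier here? Among the four members, in every pair that differs in both, the lower barrier in electronic energy above the separated molecules at ωB97M-V/def2-TZVP//B3LYP-D3(BJ)/def2-SVP in the gas phase goes with the lower reaction energy between the separate, relaxed molecules of the two sides.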